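At the reactant end of the path no bond has started to change, and the step stands as drawn: `CC(=O)[C@@H]1[C@@H](C(F)(F)F)[C@H:9]2[C:1](=O)[O:4][C@@H:5]1[CH:8]=[CH:3]2>>O=[C:1]=[O:4].CC(=O)[C@@H]1[C@@H](C(F)(F)F)[CH:9]=[CH:3][CH:8]=[CH:5]1`. The molecule on the left is `CC(=O)[C@@H]1[C@@H](C(F)(F)F)[C@@H]2C=C[C@H]1OC2=O`; on the right stand `O=C=O` and `CC(=O)[C@H]1C=CC=C[C@@H]1C(F)(F)F`. The step drawn here, read from left to right, is a retro-Diels-Alder loss of carbon dioxide from the bicyclic adduct of a 2-pyrone and an alkene.

The reactant is a bicycle with two bridgehead carbons, C9 and C5, each carrying one hydrogen. Three bridges of two atoms join them, and any two of these bridges, with the bridgeheads, make a six-membered ring. The lactone bridge runs from C9 through the carbonyl carbon C1 and the ring oxygen O4 to C5. The alkene bridge runs from C9 through C3 and C8 to C5, with C3-C8 drawn as a double bond, and C3 and C8 each carry one hydrogen. The third bridge is saturated and consists of two unlabelled ring carbons, and these hold the substituents of the molecule. The carbon bonded to C9 bears a trifluoromethyl group, and the carbon bonded to C5 bears an acetyl group. Both substituents therefore stand one carbon away from a bridgehead, and neither sits on a labelled atom.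

Two bonds break in this step: C9-C1 and C5-O4. They are the two bonds that tie the lactone bridge to the bridgeheads, and they differ as drawn: C9-C1 joins two carbons, whereas C5-O4 joins a carbon to the ring oxygen. Cutting both sets C1, O4 and the carbonyl oxygen free as carbon dioxide, and in that molecule O4-C1 rises to a double bond. The remaining atoms stay as a six-membered carbocycle made of C9, C3, C8, C5 and the two unlabelled carbons. In that ring C9-C3 rises to a double bond, C8-C5 rises to a double bond, and C3-C8 drops to a single bond. The product ring is thus a cyclohexadiene, with its two double bonds joined through C3-C8. The carbon with the trifluoromethyl group is now bonded to the alkene carbon C9, and the carbon with the acetyl group to the alkene carbon C5. No new bond between separate atoms is drawn anywhere in the step.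

Energies are electronic, at B3LYP-D3(BJ)/def2-SVP in the gas phase, counted from the minimum at the reactant end of the path; how far a bond has come means the share made of its change in Wiberg bond order between the path's two ends. This step's barrier is 32.0 kcal/mol and its reaction energy -10.0 kcal/mol. At the saddle point C9-C1 measures 1.79 Å (bond order 0.59) and C5-O4 measures 2.16 Å (bond order 0.28). At the saddle point the two breaking bonds have come 53% of their way on the mean; its class, 246 steps computed alike, has a median of 54%, with eight of ten from 53% to 55%: this step lies at the lower edge of that span, within a point of its end. Of these steps the half with a reaction energy of -9.5 kcal/mol or under has its saddle points at a median of 54%, the other half at 54%: within a point of each other: in this class the two halves do not part; this step is of the more downhill half. Its class beside two others computed alike, in the order of their median reaction energies; each gives that median and the median of how far the bonds have come at the saddle points: 76 steps of the kind a diimide reduction of an alkyne: -89.2 kcal/mol, 16%; this step's own class, 246 steps: -9.5 kcal/mol, 54%; 509 steps of the kind a Cope rearrangement: -2.0 kcal/mol, 49%. Over the steps of this step's class the bond in C9-C1's place is the further along at the saddle point in 0 of every 100, the one in C5-O4's place in 100; in 0 the two are level or no call can be made; in this step C5-O4 is the further along. A next step of this step's class has one point to allow for around the class's median: eight of ten or more of its steps keep within that. B3LYP-D3(BJ)/def2-SVP puts this step's barrier too low: on the same geometries ωB97M-V/def2-TZVP gives 39.3 kcal/mol.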